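The drawing comes first: `Clc1ccc([N:2]=[N+:7]=[N-:3])cc1.CS[C:6]#[CH:1]>>CS[c:6]1[n:3][n:7][n:2](-c2ccc(Cl)cc2)[cH:1]1`. N2, the azide nitrogen on the aromatic ring, carries the chlorophenyl group. N3 is the terminal azide nitrogen, and N7 stands between them. On the alkyne, C6 carries the methylthio group through sulfur, and C1 carries a single hydrogen. Two bonds form, N2-C1 and N3-C6. The product has a five-membered ring of three nitrogens and two carbons, with the chlorophenyl group on one ring nitrogen and the methylthio group on a ring carbon.

As drawn, from left to right, this step is a 1,3-dipolar cycloaddition of an azide to an alkyne.

A chemist planning this reaction wants one figure in the notebook. How high is the climb from the two starting molecules to the saddle point? Which figure is meant when the same saddle point can be quoted in several kinds of energy? How far does it move when the method changes on the same geometries?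

Unless the sentence names something else, read every energy as electronic energy at ωB97M-V/def2-TZVP on geometries from B3LYP-D3(BJ)/def2-SVP in the gas phase and every barrier as measured from the separated molecules. The starting figure for this saddle point is a barrier of 18.8 kcal/mol in electronic energy above the separated molecules at ωB97M-V/def2-TZVP//B3LYP-D3(BJ)/def2-SVP in the gas phase.

Zero-point energy is the vibrational energy that a molecule keeps even at absolute zero. With that term counted, the step has a barrier of 19.3 kcal/mol in electronic energy with zero-point energy above the separated molecules at ωB97M-V/def2-TZVP//B3LYP-D3(BJ)/def2-SVP in the gas phase. Next along the line comes a barrier of 19.0 kcal/mol in enthalpy above the separated molecules at ωB97M-V/def2-TZVP//B3LYP-D3(BJ)/def2-SVP in the gas phase. The free energy brings a barrier of 31.2 kcal/mol in free energy (harmonic, 1 atm) above the separated molecules at ωB97M-V/def2-TZVP//B3LYP-D3(BJ)/def2-SVP in the gas phase. A different handling of the low modes gives a barrier of 32.4 kcal/mol in free energy (low modes after Grimme, 1 atm) above the separated molecules at ωB97M-V/def2-TZVP//B3LYP-D3(BJ)/def2-SVP in the gas phase. A change of standard state gives a barrier of 29.3 kcal/mol in free energy (harmonic, 1 M) above the separated molecules at ωB97M-V/def2-TZVP//B3LYP-D3(BJ)/def2-SVP in the gas phase. The same change on the low-mode figure gives a barrier of 30.5 kcal/mol in free energy (low modes after Grimme, 1 M) above the separated molecules at ωB97M-V/def2-TZVP//B3LYP-D3(BJ)/def2-SVP in the gas phase.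

Now I hold the geometries still and change the method. On the geometries optimised at B3LYP-D3(BJ)/def2-SVP, the saddle point's and those of the minima on both sides, the barrier in electronic energy above the separated molecules in the gas phase comes to 13.3 kcal/mol at B3LYP-D3(BJ)/def2-SVP, 17.4 kcal/mol at B3LYP/6-31G(d), 21.5 kcal/mol at M06-2X/def2-TZVP, 15.9 kcal/mol at PBE0-D3(BJ)/def2-TZVP and 18.8 kcal/mol at ωB97M-V/def2-TZVP. Taking the method behind the geometries as the starting line, from B3LYP-D3(BJ)/def2-SVP to B3LYP/6-31G(d)//B3LYP-D3(BJ)/def2-SVP the barrier, counted from the separated molecules, rises by 4.1 kcal/mol; both barriers are in electronic energy in the gas phase. On the same footing, from B3LYP-D3(BJ)/def2-SVP to PBE0-D3(BJ)/def2-TZVP//B3LYP-D3(BJ)/def2-SVP the barrier, counted from the separated molecules, rises by 2.6 kcal/mol; both barriers are in electronic energy in the gas phase. The last comparison runs the same way: from B3LYP-D3(BJ)/def2-SVP to M06-2X/def2-TZVP//B3LYP-D3(BJ)/def2-SVP the barrier, counted from the separated molecules, rises by 8.2 kcal/mol; both barriers are in electronic energy in the gas phase.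

That leaves the far end of the step, the finished ring. The step ends in a -64.2 kcal/mol reaction energy in electronic energy between the minima at the two ends of the path at ωB97M-V/def2-TZVP//B3LYP-D3(BJ)/def2-SVP in the gas phase. The calculation also gives a -61.3 kcal/mol reaction energy in electronic energy between the minima at the two ends of the path at B3LYP-D3(BJ)/def2-SVP in the gas phase.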